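Two molecules meet here, and the groups around their reacting atoms can be read directly from the drawings. The alkene partner is `FC(F)(F)[C:2]1=[CH:5]CCCC1`, a six-membered carbon ring with one double bond and a trifluoromethyl group on the ring. Its double bond joins C2 and C5. C2 bears the trifluoromethyl group and a ring methylene, while C5 bears one hydrogen and a ring methylene. The second partner is `C[C:4]#[N+:6][CH2-:1]`, a chain of three atoms with N6 in the middle. C1 is a methylene carbon with a formal negative charge, N6 has a formal positive charge, and C4 carries a methyl group. C1 and C4 are the two ends that can bond to the alkene, and each end can reach either alkene carbon.

This gives a fork with two paths from the same starting structures. On the trifluoromethyl-bearing carbon at substituted carbon path, drawn as `C[C:4]#[N+:6][CH2-:1].FC(F)(F)[C:2]1=[CH:5]CCCC1>>C[C:4]1=[N:6][CH2:1][C@H:5]2CCCC[C@@:2]12C(F)(F)F`, the new bonds are C4-C2 and C1-C5. On the trifluoromethyl-bearing carbon at unsubstituted carbon path, drawn as `C[C:4]#[N+:6][CH2-:1].FC(F)(F)[C:2]1=[CH:5]CCCC1>>C[C:4]1=[N:6][CH2:1][C@:2]2(C(F)(F)F)CCCC[C@H:5]12`, the new bonds are C4-C5 and C1-C2. Each path forms two bonds, and on each of them C2-C5 drops to a single bond and C4-N6 drops from a triple to a double bond. In `C[C:4]1=[N:6][CH2:1][C@H:5]2CCCC[C@@:2]12C(F)(F)F`, C2 and its trifluoromethyl group are bonded to the methyl-bearing C4. In `C[C:4]1=[N:6][CH2:1][C@:2]2(C(F)(F)F)CCCC[C@H:5]12`, C2 and its trifluoromethyl group are bonded to the methylene carbon C1.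

The forecaster reasoned that C1 would be the strongly nucleophilic end of the dipole and that its bond would form first, but probably mistook the nucleophilic end, which in a simple nitrile ylide is usually the nitrile carbon, here C4. It reasoned that the trifluoromethyl group would polarise the alkene and direct a nucleophile to C5. It thought that negative charge would then gather on C2 and that the inductive pull of the group would stabilise it there. The other pairing, with C1 at C2, was expected to leave charge on C5 with nothing to stabilise it. The forecaster judged that this polarisation would outweigh the penalty of bringing the methyl-bearing C4 up to C2. The forecaster expected that the trifluoromethyl-bearing carbon at substituted carbon path would have the lower barrier.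

Unless something else is named, barriers are counted from the separated molecules and given in electronic energy, in the gas phase, at ωB97M-V/def2-TZVP//B3LYP-D3(BJ)/def2-SVP. The blind forecast that the trifluoromethyl-bearing carbon at substituted carbon path would have the lower barrier does not hold: the barrier in electronic energy above the separated molecules at ωB97M-V/def2-TZVP//B3LYP-D3(BJ)/def2-SVP in the gas phase on the trifluoromethyl-bearing carbon at substituted carbon path, 5.9 kcal/mol, and that on the trifluoromethyl-bearing carbon at unsubstituted carbon path, 6.5 kcal/mol, are about the same.

The next question is how far the new bonds have come at each saddle point. The bond orders are of Wiberg's kind, in the IAO basis, at B3LYP-D3(BJ)/def2-SVP. For the pair of bonds that joins C4 to C2 and C1 to C5, C4-C2 stands at 23% of its change in bond order at the transition state of the trifluoromethyl-bearing carbon at substituted carbon path, and C1-C5 stands at 26% of its change in bond order. At the transition state of the trifluoromethyl-bearing carbon at substituted carbon path, C1-C5 and C4-C2 are about equally far along.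

Turning to the pair that joins C4 to C5 and C1 to C2, C4-C5 stands at 26% of its change in bond order at the transition state of the trifluoromethyl-bearing carbon at unsubstituted carbon path, and C1-C2 stands at 22% of its change in bond order. C4-C5 and C1-C2 are about equally far along at the transition state of the trifluoromethyl-bearing carbon at unsubstituted carbon path.

Where do these saddle points stand along their paths? The transition state is early in both paths, and the two paths are about the same in the mean share of their change in bond order that the two forming bonds have made and the synchronicity, all at the transition state.

For the two saddle points as a pair, the barrier in electronic energy above the separated molecules at ωB97M-V/def2-TZVP//B3LYP-D3(BJ)/def2-SVP in the gas phase of the trifluoromethyl-bearing carbon at unsubstituted carbon path and that of the trifluoromethyl-bearing carbon at substituted carbon path lie 0.6 kcal/mol apart, which counts as about the same. The trifluoromethyl-bearing carbon at substituted carbon path and the trifluoromethyl-bearing carbon at unsubstituted carbon path lie too close to name a winner.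

The two products can be set beside each other as well, and in the calculation the reaction energy in electronic energy between the separate, relaxed molecules of the two sides at ωB97M-V/def2-TZVP//B3LYP-D3(BJ)/def2-SVP in the gas phase on the trifluoromethyl-bearing carbon at substituted carbon path, -75.7 kcal/mol, and that on the trifluoromethyl-bearing carbon at unsubstituted carbon path, -76.7 kcal/mol, are about the same.

A final look goes to the barriers at the level of the geometries, where the barrier in electronic energy above the separated molecules at B3LYP-D3(BJ)/def2-SVP in the gas phase on the trifluoromethyl-bearing carbon at substituted carbon path, 2.4 kcal/mol, and that on the trifluoromethyl-bearing carbon at unsubstituted carbon path, 3.2 kcal/mol, are about the same.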